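Start with the groups on the reacting atoms as drawn: `C[S@@H+:7][SiH2-:8]>>C[S:7][SiH3:8]`.

The step drawn here, read from left to right, is a shift of a hydrogen from sulfur to silicon in the Lewis adduct of a silylene with a single thiol molecule, the second half of the insertion into the S-H bond, computed in the gas phase.

On the left, S7 carries three partners, a methyl group, H7 and Si8, and is drawn with a formal positive charge and a defined configuration. Si8 carries two hydrogens besides S7 and is drawn with a formal negative charge. The adduct is neutral overall, with its two formal charges on neighbouring atoms. On the right stands a neutral sulfide: S7 has the methyl group and Si8 as its two partners, and neither atom bears a formal charge. Si8 carries three hydrogens, the former H7 among them. One bond breaks, S7-H7, and one forms, Si8-H7: H7 passes from S7 to the neighbouring Si8, with no other atom between them.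

Every barrier is taken from the reactant at its lowest located minimum; barriers are told in electronic energy, at B3LYP-D3(BJ)/def2-SVP; nothing was optimised in a solvent model: the gas-phase geometries are kept, and the energy in such a model is computed on them as they are. In the gas phase this step's barrier is 15.1 kcal/mol; in a conductor-like polarizable continuum model of toluene it is 17.8 kcal/mol, and the shift is +2.7 kcal/mol. With 141 steps of this class counted, the same change of medium shifts the barrier by +2.0 kcal/mol in the median, and by +1.5 kcal/mol to +2.4 kcal/mol in eight of ten; this step belongs to those counted and lies above that span. As for a further step of this class, the estimate of the barrier in the conductor-like model of toluene is the value in the gas phase plus 2.0 kcal/mol, plus or minus 0.5 kcal/mol (so far does the span reach from its median); the margin speaks of the shift alone and leaves open whether the continuum model is right. This step's barrier by the rule is 15.1 kcal/mol plus 2.0 kcal/mol, which is 17.1 kcal/mol; in the conductor-like model of toluene the calculation finds 17.8 kcal/mol, a distance of 0.7 kcal/mol, outside the margin; without the 2.0 kcal/mol of the rule the gap is 2.7 kcal/mol.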